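The bonds that have to be made and broken can be read from the labelled structures: `COC(=O)[C:3](C#N)=[N+:2]=[N-:6].CC[C:7]#[CH:5]>>CC[C:7]1=[CH:5][C@@:3](C#N)(C(=O)OC)[N:2]=[N:6]1`. The step drawn here, read from left to right, is a 1,3-dipolar cycloaddition of a diazo compound to an alkyne. Two bonds have to be made, C3-C5 and N6-C7. Nothing has to be broken outright: C3-N2 drops to a single bond and C5-C7 drops to a double bond, while N2-N6 is drawn as a double bond on both sides of the arrow. The diazo compound has a chain of three atoms, C3, N2 and N6. Its carbon end, C3, bears a cyano group and a methyl ester group and carries no hydrogen. N2, in the middle of the chain, is drawn with a formal positive charge, and the terminal nitrogen N6 with a formal negative charge. The partner is a terminal alkyne. Its end carbon C5 bears one hydrogen, and its inner carbon C7 bears an ethyl group. The reaction as drawn joins the two ends of the chain to the two carbons of the triple bond in one particular orientation: C3 is joined to the hydrogen-bearing C5, and N6 to the ethyl-bearing C7. The product carries no formal charges and holds a new ring of five atoms, closed by these two new bonds. In this ring C3 is a stereocentre bearing the cyano group, the ester group, N2 and C5. On geometries from B3LYP-D3(BJ)/def2-SVP throughout: electronic energies in the gas phase, with barriers from the separated molecules. From M06-2X/def2-TZVP to ωB97M-V/def2-TZVP this step's barrier goes from 23.7 kcal/mol to 21.5 kcal/mol: by -2.2 kcal/mol. Eight of ten of the 226 steps of its class computed alike show a move between -2.4 kcal/mol and -1.4 kcal/mol, with a median of -1.9 kcal/mol: this step lies inside that span. What to allow for on a next step of this class computed alike: 0.5 kcal/mol around the barrier at M06-2X/def2-TZVP with the class's median added, as in eight of ten or more of these steps. This step's own sum, 21.8 kcal/mol, misses its barrier at ωB97M-V/def2-TZVP by 0.3 kcal/mol: within the allowance.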